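`C1CO[B:7]([CH2:6][CH:5]=[CH2:8])O1.COC[CH:2]=[O:4]`

Two bonds have to be made, C8-C2 and B7-O4, and one has to be broken, C6-B7, and you can find all three in this reaction: `C1CO[B:7]([CH2:6][CH:5]=[CH2:8])O1.COC[CH:2]=[O:4]>>COC[C@@H:2]([CH2:8][CH:5]=[CH2:6])[O:4][B:7]1OCCO1`. The step drawn here, read from left to right, is an allylboration of an aldehyde.

What are the two molecules? In the boron partner, B7 sits in a ring of five atoms: B7, two oxygens and the two carbons of an ethylene bridge between those oxygens. Outside that ring, B7 bears the allyl chain, attached through C6. C6 is a methylene carbon bonded to C5, and C5 carries a double bond to the methylene end C8. The other partner is methoxyacetaldehyde: C2 bears a hydrogen, a methoxymethyl group and a double bond to O4.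

What happens to the bonds? C8, the chain end that bears no boron, takes up the new bond C8-C2, and O4 takes up the new bond B7-O4. C6-B7 is lost. Three bonds change order in the same step: C5-C6 rises to a double bond, C8-C5 drops to a single bond and O4-C2 drops to a single bond.

Where do the reacting atoms stand at the saddle point? In the calculation, C2, O4, B7, C6, C5 and C8 form a ring of six atoms there, in a chair.

And the product? C2 now bears a hydrogen, the methoxymethyl group, O4 and C8, four different groups, and it is drawn as a stereocentre. B7 now bears three oxygens: O4 and the two of its own ring. The chain ends in a new methylene end, C6.

Barriers from the complex of the two partners, in electronic energy, in the gas phase, on geometries optimised at B3LYP-D3(BJ)/def2-SVP. The two molecules first bind to a complex that lies 8.4 kcal/mol below them at B3LYP-D3(BJ)/def2-SVP; the saddle point lies above that complex and 1.2 kcal/mol below the separated molecules: hence the barriers here count from the complex. One caution: in a basis of this size each partner borrows the other's basis functions once the two are close, which lowers the complex and the transition state by a few kcal/mol against the separated molecules (basis-set superposition). From B3LYP-D3(BJ)/def2-SVP to ωB97M-V/def2-TZVP this step's barrier goes from 7.2 kcal/mol to 10.2 kcal/mol: by +3.0 kcal/mol. Over 112 steps of the class, computed alike, that change has a median of +3.5 kcal/mol; its middle eight tenths run from +2.6 kcal/mol to +4.8 kcal/mol: this step lies inside that span. For a next step of this class computed alike: add the class's median to the barrier at B3LYP-D3(BJ)/def2-SVP and allow for 1.3 kcal/mol: in eight of ten or more of these steps the sum lay that near the barrier at ωB97M-V/def2-TZVP. For this step the sum is 10.7 kcal/mol and the barrier at ωB97M-V/def2-TZVP 10.2 kcal/mol: 0.5 kcal/mol apart, within the allowance; taken as it is, the barrier at B3LYP-D3(BJ)/def2-SVP misses that at ωB97M-V/def2-TZVP by 3.0 kcal/mol; this step is itself among the 112 steps counted.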